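Student: In `C=CC(O)C(C)N`, which bonds have to change for the molecule to split in two, and how high is the climb?

Tutor: Begin with what is drawn, `N[CH:7]([CH3:8])[CH:2](O)[CH:9]=[CH2:3]`. C7 carries the amino group and the methyl carbon C8, and H8 is one of the hydrogens on C8. C7 is joined to C2, which carries the hydroxyl group and the vinyl group made of C9 and C3. The products are `O/[CH:2]=[CH:9]\[CH3:3]` and `N[CH:7]=[CH2:8]`. Reading one side against the other, the C3-H8 bond forms, the C8-H8 bond breaks, and the C2-C7 bond breaks. C7-C8 rises to a double bond, C2-C9 rises to a double bond, and C9-C3 drops to a single bond. The reacting atoms H8, C8, C7, C2, C9 and C3 make a ring of six atoms at the transition state.

Now to what somebody with only these structures expected. The forecaster reasoned that the amino group on C7 should support the new double bond next to it and ease the stretching of the bond between the two substituted carbons. The forecaster thought that the hydroxyl group on C2 would do the same for the double bond of the other fragment. It reasoned that a fragmentation of this kind on a plain hydrocarbon would sit high, and that the two substituents should pull the barrier down from there. On the sequence, the forecaster expected the hydrogen transfer to run in front of the carbon-carbon cleavage, although it thought that the amino group could let that cleavage go more readily. The forecaster judged that the transition state should be central in bond progress, since it assumed the reaction to be only moderately uphill. It expected one smooth stage with no hidden second event.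

Two conventions are needed for the walk along the path. On energies, barriers are counted from the minimum at the reactant end of the path; unless something else is named they are given in electronic energy, in the gas phase, at B3LYP-D3(BJ)/def2-SVP. On the bonds, by bond order is meant the Wiberg bond order in the IAO basis.

Look at the three bonds that form or break as drawn, at a point on the way up: at 26% of the stretch of the path in which the bonds change the electronic energy at B3LYP-D3(BJ)/def2-SVP in the gas phase is 30.6 kcal/mol above the minimum at the reactant end of the path, with C3-H8 at 2.02 Å (bond order 0.05), C8-H8 at 1.10 Å (0.90), C2-C7 at 2.03 Å (0.66). On where the top of the path lies, the transition state comes at 67% of the stretch of the path in which the bonds change. Next, look at where H8 stands between its two carbons on the product side of the top: at 75% of the stretch of the path in which the bonds change the electronic energy at B3LYP-D3(BJ)/def2-SVP in the gas phase is 42.6 kcal/mol above the minimum at the reactant end of the path, with C3-H8 at 1.31 Å (bond order 0.62), C8-H8 at 1.53 Å (0.30), C2-C7 at 2.46 Å (0.15).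

As for the sequence of the two breaking bonds, along the path C8-H8 lags behind C2-C7. On the hydrogen transfer against the cleavage: the blind forecast that C3-H8 would change before C2-C7 along the path has the numbers leaning against it: they put C2-C7 ahead, though not by enough on every measure for a firm call. On the number of stages: the forecast that the path would run in one stage holds: the path runs in one stage. On the position of the top: the forecast that the transition state would be central holds: judged by how far the bond changes have come, the transition state is central.

That leaves your second question. For the climb the calculation gives a barrier of 47.2 kcal/mol in electronic energy above the minimum at the reactant end of the path at B3LYP-D3(BJ)/def2-SVP in the gas phase. On the same geometries the calculation also gives a barrier of 57.3 kcal/mol in electronic energy above the minimum at the reactant end of the path at ωB97M-V/def2-TZVP//B3LYP-D3(BJ)/def2-SVP in the gas phase. On the height: the blind forecast of 42.0 kcal/mol for the barrier in electronic energy above the minimum at the reactant end of the path at B3LYP-D3(BJ)/def2-SVP in the gas phase came out 5.2 kcal/mol too low.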